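What could the forecaster see, and what not? It had the two drawn structures, the list of bonds that change, and nothing computed. I take the same view before I look at any number.

The reactant is `C[CH2:7][O:5]N[CH:2]=[O:3]`. The product is `C[CH2:7][O:3][C@@H:2]1N[O:5]1`. I read the changes off the drawings. C7-O5 breaks. C7-O3 forms. C2-O5 forms, and that gives a ring of three atoms in the product: C2, the nitrogen and O5. C2-O3 is drawn double in the reactant and drops to a single bond in the product. The reacting atoms C2, O3, C7 and O5 make a ring of four at the saddle point. That is the frame.

Now the forecaster's reasoning. The forecaster reasoned that a saturated carbon bridging two oxygens would have poor overlap with both. It thought that the stabilisation of the amide group would be given up as C2 becomes tetrahedral. The forecaster judged that the product should lie above the reactant in energy, and it expected a very high barrier on both grounds. The forecaster inferred that a costly product should push the transition state toward the product side, so it expected a late one. For the ethyl carbon, the forecaster pictured C7 between the two oxygens and mostly committed to O3. It expected the breaking bond to O5 to be the longer of the two, and it expected the forming bond to O3 to be the shorter.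

I turn to the geometry. The calculation gives 1.51 Å for C2-O5 and 2.29 Å for C7-O3 and 2.19 Å for C7-O5 at the transition state. I set the two contacts of C7 side by side: C7-O5 at the transition state, 2.19 Å, is shorter than C7-O3, 2.29 Å. The forecaster's guess that the breaking bond would be the longer of the two does not hold.

How far has each bond come? One convention is needed here: by bond order is meant the Wiberg bond order in the IAO basis, by charge the IAO charge, at B3LYP-D3(BJ)/def2-SVP on the data set's geometries. On the two bonds of C7: C7-O3 has made 35% of its change in bond order at the transition state, and C7-O5 has made 65% of its change in bond order. For the ring closure, C2-O5 has made 76% of its change in bond order. The old carbonyl bond appears as C2-O3 with a bond order of 1.36. As an overall figure, on average the three forming and breaking bonds stand at 59% of their change in bond order. The calculation also gives a synchronicity of 0.80 at the transition state.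

Now I need energies. The convention is this: energies are given in electronic energy at B3LYP-D3/TZVP in the gas phase, unless something else is named, and a barrier is counted from the reactant as the data set optimised it on its own. The energies are the RGD1 data set's own, at B3LYP-D3/TZVP; the set assigned the saddle point to this reaction with a trained classifier and reports no path followed from it at a DFT level; bond orders and charges are ours, at B3LYP-D3(BJ)/def2-SVP on the data set's geometries. The calculation gives an 86.5 kcal/mol barrier in electronic energy at B3LYP-D3/TZVP in the gas phase (above the reactant as the data set optimised it on its own). Between the two sides it gives a reaction energy of 27.7 kcal/mol in electronic energy at B3LYP-D3/TZVP in the gas phase (between the molecules of the two sides, each as the data set optimised it on its own). For the way back it gives a reverse barrier of 58.8 kcal/mol in electronic energy at B3LYP-D3/TZVP in the gas phase (above the product as the data set optimised it on its own).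

I go through the guesses one at a time. On the height: the blind forecast of 70.0 kcal/mol for the barrier in electronic energy at B3LYP-D3/TZVP in the gas phase (above the reactant as the data set optimised it on its own) came out 16.5 kcal/mol too low. On the look of the saddle point: the blind forecast that the transition state would be late does not hold: the transition state is central. On the forming bond of C7: the blind forecast of 1.95 Å for C7-O3 at the transition state came out 0.34 Å too short. On the breaking bond of C7: the forecast of 2.10 Å for C7-O5 came out 0.09 Å too short, which counts as a hit.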